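The two partners are `O=CO` and `[H]/N=N/N`, and the labelled reaction is `O[CH:3]=[O:5].[H]/[N:2]=[N:6]/N>>N[N:6]1[O:5][CH:3](O)[NH:2]1`. In the first partner the carbonyl carbon C3 carries a hydrogen and a hydroxyl group and is joined by a double bond to O5. In the second partner N2 is the terminal nitrogen, bearing only a hydrogen, and it is joined by a double bond to N6, on which an amino group sits. The product `N[N:6]1[NH:2][CH:3](O)[O:5]1` is a four-membered ring. Two bonds form: N2-C3 forms, and N6-O5 forms. No bond breaks. C3-O5 drops to a single bond, and N6-N2 drops to a single bond as well. At the transition state the reacting atoms form a ring of four atoms.

What would one expect from these structures alone? The forecaster reasoned that the amino group on N6 pushes electron density onto N2, so that N2 would be the nucleophilic end. The forecaster pictured C3 as the electrophilic partner, with O5 expected to take up negative charge and N6 expected to carry positive charge. From this it expected N2 to reach for C3 at the outset and O5 to swing onto N6 afterwards. The second bond was expected to form once the barrier was passed, so that the path would have one transition state but would divide into two stages. The forecaster argued that a small ring is made here and that two double bonds are traded for two single bonds with no strong driving force. It therefore expected a transition state of central position, and it expected the barrier to be high.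

Two conventions are needed to follow the computed path: energies are given in electronic energy at B3LYP-D3(BJ)/def2-SVP in the gas phase, unless something else is named, and a barrier is counted from the complex of the two partners; and by bond order is meant the Wiberg bond order in the IAO basis, by charge the IAO charge.

The place to look on the reactant side is the pair of contacts that close the ring. In the calculation, 27% into the stretch of the path in which the bonds change, the electronic energy at B3LYP-D3(BJ)/def2-SVP in the gas phase stands at 27.2 kcal/mol above the complex of the two partners; N2-C3 is 1.94 Å long (bond order 0.28), N6-O5 is 2.51 Å long (0.02).

What remains to be asked is where the same two contacts stand at the product end of the stretch. There, 100% into that stretch the energy stands at 58.9 kcal/mol; N2-C3 is 1.47 Å long (bond order 0.95), N6-O5 is 1.64 Å long (0.75).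

Between these two points lies the top of the profile. On its location, the transition state lies at 67% of the stretch of the path in which the bonds change. The climb to it comes out as a 68.6 kcal/mol barrier in electronic energy above the complex of the two partners at B3LYP-D3(BJ)/def2-SVP in the gas phase. A single-point evaluation on the same geometries gives a 67.5 kcal/mol barrier in electronic energy above the complex of the two partners at ωB97M-V/def2-TZVP//B3LYP-D3(BJ)/def2-SVP in the gas phase.

Do the two new bonds change together or one after the other? Here N2-C3 reaches half of its change at 46% of the stretch of the path in which the bonds change, whereas N6-O5 reaches half of its change at 72% of that stretch.

The four commitments made from the structures can now be set against these results. Concerning the sequence, the blind forecast that N2-C3 would change before N6-O5 along the path holds: along the path N6-O5 lags behind N2-C3. The forecast that the path would run in two stages does not hold: the path has a single stage. As to where the saddle point sits, the forecast that the transition state would be central does not hold: judged by how far the bond changes have come, the transition state is late. For the height of the climb, the blind forecast of 40.0 kcal/mol for the barrier in electronic energy above the complex of the two partners at B3LYP-D3(BJ)/def2-SVP in the gas phase lies 28.6 kcal/mol under the calculated value.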